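The forecaster saw the structures, the bonds that change, the level, the medium and the question put to it. It saw no barrier, no distance and no bond order from the calculation, so everything it said had to come from the drawing.

What can anyone read from that drawing? The reaction is `Fc1cccc([C:3]#[N+:8][S-:4])c1.C[C:1]#[C:9]Br>>C[c:1]1[c:3](-c2cccc(F)c2)[n:8][s:4][c:9]1Br`. The step drawn here, read from left to right, is a 1,3-dipolar cycloaddition of a nitrile sulfide to an alkyne. Partner A is `Fc1cccc([C:3]#[N+:8][S-:4])c1`, which bears C3, S4 and N8, and partner B is `C[C:1]#[C:9]Br`, which bears C1 and C9. In partner A, C3 carries the fluorinated aryl ring and is joined to N8, which is joined to the terminal sulfur S4. In partner B, C1 carries the methyl group and C9 carries the bromine, with a triple bond between the two carbons. Two bonds form, C3-C1 and S4-C9. The product holds a five-membered ring with nitrogen and sulfur side by side.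

The drawing shows which atoms meet, and it stops there. Three things still have to be known: how high the barrier stands, how long the two forming bonds are at the transition state, and where that transition state sits along the path. What can be reasoned out from the structures alone?

The forecaster reasoned that the bromine on C9 would lower the empty orbital of the alkyne. It thought the electronic match with the nitrile sulfide would be good. The forecaster concluded that this match should keep the barrier down, and it guessed one figure for that barrier. The forecaster expected a strongly stabilised ring in the product and a very exothermic step. It reasoned that such a step should have an early transition state, with both new bonds still long against their final lengths. It thought the carbon-carbon contact would be the shorter of the two distances. The forecaster reasoned that the large and diffuse sulfur would leave S4-C9 markedly longer. It guessed a value for each.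

How high, then, is the climb? Any energy needs its terms fixed beforehand: the level is ωB97M-V/def2-TZVP//B3LYP-D3(BJ)/def2-SVP in the gas phase and the energies are given in electronic energy, unless something else is named; a barrier is counted from the separated molecules. On the geometries optimised at B3LYP-D3(BJ)/def2-SVP, the saddle point's and those of the minima on both sides, the barrier in electronic energy above the separated molecules in the gas phase comes to 11.0 kcal/mol at B3LYP-D3(BJ)/def2-SVP, 11.0 kcal/mol at PBE0-D3(BJ)/def2-SVP, 12.6 kcal/mol at PBE0-D3(BJ)/def2-TZVP, 17.2 kcal/mol at ωB97X-D/def2-TZVP and 14.4 kcal/mol at ωB97M-V/def2-TZVP. The blind forecast of 11.0 kcal/mol for the barrier in electronic energy above the separated molecules at ωB97M-V/def2-TZVP//B3LYP-D3(BJ)/def2-SVP in the gas phase came out 3.4 kcal/mol too low.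

What does that climb ask of each partner? The electronic distortion energy of partner A at B3LYP-D3(BJ)/def2-SVP in the gas phase, 12.7 kcal/mol, and that of partner B, 12.8 kcal/mol, are about the same. Set against this distortion stands an electronic interaction energy of -14.4 kcal/mol between the two distorted partners at the transition state at B3LYP-D3(BJ)/def2-SVP in the gas phase.

Does the climb pass through one saddle point, or through several? The path has a single stage, and the saddle point carries a single imaginary frequency of 364i cm-1. Which motion does that mode hold? Of the stretching of the two forming bonds in the imaginary mode, C3-C1 makes up 69%, and of the stretching of the two forming bonds in the imaginary mode, S4-C9 makes up 31%.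

How long are the forming bonds at that point? The optimised structure has a C3-C1 distance of 2.42 Å at the transition state. The forecast of 2.25 Å for C3-C1 came out 0.17 Å too short. At the sulfur end, the same structure has an S4-C9 distance of 2.64 Å. The forecast of 2.60 Å for S4-C9 came out 0.04 Å too short, which counts as a hit. The yardstick for both is a C3-C1 distance of 1.45 Å at the product end of the path and an S4-C9 distance of 1.73 Å.

A distance says how near two atoms stand, and the sceptic still wants to know how much bonding lies between them. Bond orders are Wiberg bond orders in the IAO basis and charges are IAO charges, at B3LYP-D3(BJ)/def2-SVP. In those terms the saddle point shows C3-C1 with a bond order of 0.19 at the transition state and S4-C9 with a bond order of 0.24. On the side of the partners' multiple bonds, the structure shows C3-N8 with a bond order of 2.19 and C1-C9 with a bond order of 2.53.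

Has charge passed between the partners at this point? Partner A has given up 0.09 e of charge at the transition state, and partner B has taken up 0.09 e of charge at the transition state.

What fraction of the way have the forming bonds come? C3-C1 has made 16% of its change in bond order at the transition state, and S4-C9 has made 20% of its change in bond order. The two forming bonds have made 18% of their change in bond order on average. S4-C9 and C3-C1 are about equally far along at the transition state. On the position of the saddle point along the path, the blind forecast that the transition state would be early holds: this is an early transition state.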